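`C[C:5]1=[C:1](c2ncco2)[CH2:9][S:7](=O)(=O)[CH2:2]1`

Two bonds have to break, C9-S7 and C2-S7, and both end on the sulfur S7. What has to be made is a pair of double bonds: C9-C1 rises to a double bond, C5-C2 rises to a double bond, and C1-C5 drops to a single bond. The five-membered ring of `C[C:5]1=[C:1](c2ncco2)[CH2:9][S:7](=O)(=O)[CH2:2]1` opens; `[CH2:2]=[C:5](C)[C:1](=[CH2:9])c1ncco1` keeps the methyl group on C5 and the oxazole ring on C1, and S7 departs with its two oxygens as `O=S=O`.

What has to be known before any barrier is quoted? First, where the structures come from. The saddle point and the minima on both sides were optimised at B3LYP-D3(BJ)/def2-SVP, and each other level in this account is a single point on those geometries. What follows is electronic energy at B3LYP-D3(BJ)/def2-SVP in the gas phase wherever nothing else is named, with each barrier counted from the reactant at its lowest located minimum.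

How high is the saddle point, then, and where do the two sides lie relative to each other? The calculation finds a 22.1 kcal/mol barrier in electronic energy above the reactant at its lowest located minimum at B3LYP-D3(BJ)/def2-SVP in the gas phase for this step. Between reactant and products stands a 12.8 kcal/mol reaction energy in electronic energy between the separate, relaxed molecules of the two sides at B3LYP-D3(BJ)/def2-SVP in the gas phase.

A sceptic asks next what becomes of those figures. What does the same saddle point give at PBE0-D3(BJ)/def2-SVP, which keeps the basis set and changes the functional? The single point there comes to a 30.2 kcal/mol barrier in electronic energy above the reactant at its lowest located minimum at PBE0-D3(BJ)/def2-SVP//B3LYP-D3(BJ)/def2-SVP in the gas phase. For the two sides the same level gives a 24.6 kcal/mol reaction energy in electronic energy between the separate, relaxed molecules of the two sides at PBE0-D3(BJ)/def2-SVP//B3LYP-D3(BJ)/def2-SVP in the gas phase. And how large is the shift? Going from B3LYP-D3(BJ)/def2-SVP to PBE0-D3(BJ)/def2-SVP//B3LYP-D3(BJ)/def2-SVP, in electronic energy in the gas phase, raises the barrier, counted from the reactant at its lowest located minimum, by 8.1 kcal/mol.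

What remains open is a level where functional and basis set both differ. What comes out at ωB97M-V/def2-TZVP? On the same structures the saddle point stands at a 36.9 kcal/mol barrier in electronic energy above the reactant at its lowest located minimum at ωB97M-V/def2-TZVP//B3LYP-D3(BJ)/def2-SVP in the gas phase. The two sides are separated by a 20.8 kcal/mol reaction energy in electronic energy between the separate, relaxed molecules of the two sides at ωB97M-V/def2-TZVP//B3LYP-D3(BJ)/def2-SVP in the gas phase. Once more the question is the distance from the geometry's own level. Going from B3LYP-D3(BJ)/def2-SVP to ωB97M-V/def2-TZVP//B3LYP-D3(BJ)/def2-SVP, in electronic energy in the gas phase, raises the barrier, counted from the reactant at its lowest located minimum, by 14.8 kcal/mol.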